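The forecaster thought first of a vinyl group handed from one carbon to another. I write the reactants down: `C[CH:7]=[O:6]` and `C=[CH:4][C:8](C)(N)[OH:9]`. The products are `C[C:8](N)=[O:9]` and `C=[CH:4][CH:7](C)[OH:6]`. I read the changes off the drawings. C7-C4 forms. O6-H9 forms. C4-C8 breaks. H9-O9 breaks. C8-O9 rises to a double bond. C7-O6 drops to a single bond. The reacting atoms C4, C8, O9, H9, O6 and C7 make a ring of six atoms at the transition state.

Now the forecaster's line of thought. The forecaster reasoned that C4 itself would have to bridge C8 and C7. It reasoned that such a transfer should have poor orbital support, so the barrier should be high. The forecaster argued that the amino lone pair next to C8 would help push the vinyl group out. That help was expected to bring the barrier down somewhat. The forecaster assumed that attraction between the two partners at the transition state would recover a little as well. On geometry, the forecaster thought the shift of H9 between the two oxygens should be easy. It reasoned that O6 would pull H9 over as C7 takes on its new carbon bond. The forecaster expected C4-C8 to be well stretched. It expected H9 to be roughly shared and somewhat closer to O9. The forecaster judged that a stretched carbon-carbon bond and a shared hydrogen should together give a central transition state.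

Bond orders (Wiberg, IAO basis) and IAO charges are ours, at B3LYP-D3(BJ)/def2-SVP on the geometries of the RGD1 data set. The saddle point and the energies are that set's own: electronic energies at B3LYP-D3/TZVP in the gas phase, each side as the set optimised it, each molecule on its own. The set assigned the saddle point to this reaction with a trained classifier, and it reports no path followed from it at a DFT level.

I take the breaking carbon-carbon bond as my opening question. The optimised saddle point has C4-C8 at 1.96 Å at the transition state. On that distance: the forecast of 2.10 Å for C4-C8 was 0.14 Å too long, which counts as a hit. Its forming counterpart comes next, and I find C7-C4 at 1.91 Å. Now the hydrogen. The geometry shows O6-H9 at 1.41 Å and H9-O9 at 1.05 Å. The forecast of 1.30 Å for O6-H9 was 0.11 Å too short, which counts as a hit.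

How far has each bond come? For the carbon pair: C7-C4 has made 53% of its change in bond order, and C4-C8 has made 48% of its change in bond order. For the hydrogen pair: O6-H9 has made 29% of its change in bond order, and H9-O9 has made 30% of its change in bond order. At the transition state, C7-C4 is further along than O6-H9. At the transition state, C4-C8 is further along than H9-O9. I want one figure for the whole ring, and on average the four forming and breaking bonds stand at 40% of their change in bond order at the transition state. As to where the saddle point sits, the blind forecast that the transition state would be central holds: this is a central transition state.

The energies remain. Between the two sides the calculation finds a reaction energy of -17.3 kcal/mol. For the back reaction there is a reverse barrier above the separate products that comes to 57.7 kcal/mol. In the forward direction the computed result is a 40.4 kcal/mol barrier above the separate reactants. Against that figure, the blind forecast of 45.0 kcal/mol for the barrier was 4.6 kcal/mol too high.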